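I start with what is drawn: `N#CC[n:9]1[n:6][c:7](-c2ccccc2)[o:8][c:5]1=O>>N#CC[N-:9][N+:6]#[C:7]c1ccccc1.O=[C:5]=[O:8]`. A phenyl group sits on C7. A cyanomethyl group sits on N9. C5 carries a carbonyl oxygen. The ring has five atoms: N9, N6, C7, O8 and C5. C7-O8 and N9-C5 are the two bonds that break. C5 keeps both of its oxygens, so it leaves as carbon dioxide. C5-O8 rises to a double bond, and N6-C7 rises to a triple bond. N9, N6 and C7 remain as a chain, with the phenyl group at one end and the cyanomethyl group at the other. That settles the bonds.

The step drawn here, read from left to right, is a loss of carbon dioxide from a 1,3,4-oxadiazol-2(3H)-one to a nitrile imine.

Now the forecast from the structures alone. The forecaster reasoned that both ring bonds would have to stretch in the transition state before the gain from the products would be felt. The phenyl group on C7 should help by conjugating with the developing triple bond character. The cyanomethyl group on N9 should stabilize the negative charge building there. The forecaster judged the step thermally demanding even so. For the energy of the whole step, the forecaster reasoned that the gain from carbon dioxide would be offset by two costs. These would be making the nitrile imine and breaking two ring bonds. It concluded that the step would be uphill in electronic energy.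

I need a number now. Before any energy I fix the terms: unless something else is named, an energy here is an electronic energy at ωB97M-V/def2-TZVP on geometries from B3LYP-D3(BJ)/def2-SVP in the gas phase, and a barrier is counted from the reactant at its lowest located minimum. For the saddle point, the calculation gives a barrier in electronic energy above the reactant at its lowest located minimum at ωB97M-V/def2-TZVP//B3LYP-D3(BJ)/def2-SVP in the gas phase that comes to 56.8 kcal/mol. The blind forecast of 40.0 kcal/mol for the barrier in electronic energy above the reactant at its lowest located minimum at ωB97M-V/def2-TZVP//B3LYP-D3(BJ)/def2-SVP in the gas phase came out 16.8 kcal/mol too low.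

That is the bare electronic energy. I walk on from it, one kind of energy at a time. Zero-point energy is the vibrational energy a molecule keeps even at its lowest level. With it included, I have a barrier in electronic energy with zero-point energy above the reactant at its lowest located minimum at ωB97M-V/def2-TZVP//B3LYP-D3(BJ)/def2-SVP in the gas phase that comes to 53.7 kcal/mol. Enthalpy is next, and I write down a barrier in enthalpy above the reactant at its lowest located minimum at ωB97M-V/def2-TZVP//B3LYP-D3(BJ)/def2-SVP in the gas phase that comes to 54.3 kcal/mol. For free energy with harmonic modes, I take a barrier in free energy (harmonic, 1 atm) above the reactant at its lowest located minimum at ωB97M-V/def2-TZVP//B3LYP-D3(BJ)/def2-SVP in the gas phase that comes to 52.5 kcal/mol. Then come the low modes, where the treatment after Grimme yields a barrier in free energy (low modes after Grimme, 1 atm) above the reactant at its lowest located minimum at ωB97M-V/def2-TZVP//B3LYP-D3(BJ)/def2-SVP in the gas phase that comes to 53.0 kcal/mol. The standard state is the last thing to switch. The harmonic treatment then has a barrier in free energy (harmonic, 1 M) above the reactant at its lowest located minimum at ωB97M-V/def2-TZVP//B3LYP-D3(BJ)/def2-SVP in the gas phase that comes to 52.5 kcal/mol. The Grimme treatment then has a barrier in free energy (low modes after Grimme, 1 M) above the reactant at its lowest located minimum at ωB97M-V/def2-TZVP//B3LYP-D3(BJ)/def2-SVP in the gas phase that comes to 53.0 kcal/mol.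

Now I go to where the step leads. I note a reaction energy in electronic energy between the minima at the two ends of the path at ωB97M-V/def2-TZVP//B3LYP-D3(BJ)/def2-SVP in the gas phase that comes to 43.4 kcal/mol. I also note a reaction energy in electronic energy between the minima at the two ends of the path at B3LYP-D3(BJ)/def2-SVP in the gas phase that comes to 38.1 kcal/mol. I finish with a reaction energy in electronic energy between the separate, relaxed molecules of the two sides at ωB97M-V/def2-TZVP//B3LYP-D3(BJ)/def2-SVP in the gas phase that comes to 48.1 kcal/mol. The blind forecast of 17.0 kcal/mol for the reaction energy in electronic energy between the separate, relaxed molecules of the two sides at ωB97M-V/def2-TZVP//B3LYP-D3(BJ)/def2-SVP in the gas phase came out 31.1 kcal/mol too low.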